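Question: what is the barrier of the step `C1CC1/[CH:7]=[CH:5]/[CH:9]=[CH2:6].N#C/[CH:8]=[CH:4]/Cl>>N#C[C@H:8]1[CH2:6][CH:9]=[CH:5][C@@H:7](C2CC2)[C@@H:4]1Cl`, and how does the number move with the method and the medium?

As drawn, a cyclopropyl group sits on C7, one end of the four-carbon chain C7, C5, C9, C6 of `[CH2:6]=[CH:9]/[CH:5]=[CH:7]/C1CC1`, and the other end, C6, is a bare methylene end. C5 and C9 stand between the two chain ends and carry only hydrogen. In `N#C/[CH:8]=[CH:4]/Cl` each alkene carbon bears one group: C8 carries the cyano group and C4 carries the chlorine. Two bonds form, C6-C8 and C7-C4, and `N#C[C@H:8]1[CH2:6][CH:9]=[CH:5][C@@H:7](C2CC2)[C@@H:4]1Cl` has a six-membered ring. In that ring C9-C5 rises to a double bond, while C6-C9, C5-C7 and C8-C4 each drop to a single bond. The cyclopropyl group, the chlorine and the cyano group end on three neighbouring ring carbons, C7, C4 and C8.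

As drawn, from left to right, this step is a Diels-Alder reaction.

The reacting atoms form a ring of six atoms at the transition state, and its shape is endo, with the cyano group as the reference.

The forecaster reasoned that the cyano group would lower the empty orbital of the dienophile and that the cyclopropyl group would raise the filled orbital of the diene. It thought that the partners should match reasonably well. The barrier should then be that of a diene with one substituent meeting a dienophile with one activating group. For the overall step the forecaster reasoned that two pi bonds become two sigma bonds and that this should make the step exothermic. It thought that lost conjugation between the cyano group and the alkene should temper this slightly, and that the three adjacent substituents should do the same.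

The numbers need a convention: unless something else is named, an energy here is an electronic energy at ωB97M-V/def2-TZVP on geometries from B3LYP-D3(BJ)/def2-SVP in the gas phase, and a barrier is counted from the separated molecules. The calculation finds a barrier in electronic energy above the separated molecules at ωB97M-V/def2-TZVP//B3LYP-D3(BJ)/def2-SVP in the gas phase that comes to 19.7 kcal/mol. On the height of the climb, the blind forecast of 21.0 kcal/mol for the barrier in electronic energy above the separated molecules at ωB97M-V/def2-TZVP//B3LYP-D3(BJ)/def2-SVP in the gas phase lies 1.3 kcal/mol over the calculated value and counts as a hit.

The same structures can be taken to other levels. Side by side, the barrier in electronic energy above the separated molecules in the gas phase, always with the saddle point and the minima on both sides as optimised at B3LYP-D3(BJ)/def2-SVP, comes to 13.8 kcal/mol at B3LYP-D3(BJ)/def2-SVP, 19.1 kcal/mol at M06-2X/def2-TZVP, 15.1 kcal/mol at PBE0-D3(BJ)/def2-TZVP, 21.7 kcal/mol at ωB97X-D/def2-TZVP and 19.7 kcal/mol at ωB97M-V/def2-TZVP. Set against the level of the geometries, going from B3LYP-D3(BJ)/def2-SVP to M06-2X/def2-TZVP//B3LYP-D3(BJ)/def2-SVP, in electronic energy in the gas phase, raises the barrier, counted from the separated molecules, by 5.3 kcal/mol. Likewise, going from B3LYP-D3(BJ)/def2-SVP to PBE0-D3(BJ)/def2-TZVP//B3LYP-D3(BJ)/def2-SVP, in electronic energy in the gas phase, raises the barrier, counted from the separated molecules, by 1.3 kcal/mol. The third comparison runs the same way: going from B3LYP-D3(BJ)/def2-SVP to ωB97X-D/def2-TZVP//B3LYP-D3(BJ)/def2-SVP, in electronic energy in the gas phase, raises the barrier, counted from the separated molecules, by 7.9 kcal/mol.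

The medium comes last. Going from the gas phase to a conductor-like polarizable continuum model of acetonitrile at B3LYP-D3(BJ)/def2-SVP, in electronic energy, moves the barrier, counted from the separated molecules, by 0.9 kcal/mol, which counts as about the same. A second comparison stays with the same solvent: going from the gas phase to the SMD (solvation model based on density) continuum model of acetonitrile at B3LYP-D3(BJ)/def2-SVP, in electronic energy, moves the barrier, counted from the separated molecules, by 1.0 kcal/mol, which counts as about the same. The other solvent comes next: going from the gas phase to a conductor-like polarizable continuum model of toluene at B3LYP-D3(BJ)/def2-SVP, in electronic energy, moves the barrier, counted from the separated molecules, by 0.5 kcal/mol, which counts as about the same. Its second model completes the comparison: going from the gas phase to the SMD (solvation model based on density) continuum model of toluene at B3LYP-D3(BJ)/def2-SVP, in electronic energy, raises the barrier, counted from the separated molecules, by 1.1 kcal/mol.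

There remains the question of where the step leads. The step ends with a reaction energy in electronic energy between the minima at the two ends of the path at ωB97M-V/def2-TZVP//B3LYP-D3(BJ)/def2-SVP in the gas phase that comes to -43.7 kcal/mol. The geometry level shows a reaction energy in electronic energy between the minima at the two ends of the path at B3LYP-D3(BJ)/def2-SVP in the gas phase that comes to -39.5 kcal/mol. The step also carries a reaction energy in electronic energy between the separate, relaxed molecules of the two sides at ωB97M-V/def2-TZVP//B3LYP-D3(BJ)/def2-SVP in the gas phase that comes to -47.0 kcal/mol. The blind forecast of -38.0 kcal/mol for the reaction energy in electronic energy between the separate, relaxed molecules of the two sides at ωB97M-V/def2-TZVP//B3LYP-D3(BJ)/def2-SVP in the gas phase lies 9.0 kcal/mol over the calculated value.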